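The question: for the step `Clc1cccc([N:9]=[N+:5]=[N-:1])c1.COC(=O)[CH:8]=[CH2:2]>>COC(=O)[C@@H:8]1[N:9](c2cccc(Cl)c2)[N:5]=[N:1][CH2:2]1`, how high is the barrier, how long are the two forming bonds at the transition state, and what does that transition state look like?

The forecaster could see the structures, the bonds that change, the level, the medium and what was asked. It could see no number of the calculation: no energy, no length, no bond order. The step drawn here, read from left to right, is a 1,3-dipolar cycloaddition of an azide to an alkene. Partner A is `[N-:1]=[N+:5]=[N:9]c1cccc(Cl)c1`, which bears N1, N5 and N9, and partner B is `[CH2:2]=[CH:8]C(=O)OC`, which bears C2 and C8. The drawing shows N1 as the terminal nitrogen of the azide, N5 as its central nitrogen and N9 as the nitrogen that bears the aryl ring with its chlorine. In the alkene, C8 bears the ester group and C2 is the methylene end. Two bonds form, N1-C2 and N9-C8, and they close a ring of five atoms: N1, N5, N9, C8 and C2. C8-C2 drops to a single bond, and so does N9-N5.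

The forecaster reasoned that the ester group would withdraw electron density from the alkene, so partner B would be the acceptor and partner A the donor. It reasoned that the filled orbital of partner A would pair with the empty orbital of partner B, and it expected the largest lobes of these orbitals to sit on N1 and C2, but it was mistaken about N1: in an azide that filled orbital is larger on the substituted nitrogen, here N9. On the forecaster's mistaken premise, that pairing should put N1-C2 much further along at the transition state than N9-C8. The forecaster thought the N9-C8 contact would trail, with the aryl ring on N9 and the ester group on C8. It expected a clearly asynchronous transition state, with a shorter N1-C2 and a longer N9-C8. The forecaster thought partner A only a moderately reactive dipole, and it expected the chlorine to dull its donor ability slightly. The forecaster concluded that the barrier would not be unusually low. The forecaster judged the transition state to be central overall.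

The calculation now takes over, and the geometry comes first. Along the path the bonds change in one stage. The saddle point has a single imaginary frequency of 404i cm-1. Of the stretching of the two forming bonds in the imaginary mode, N9-C8 makes up 33%, and of the stretching of the two forming bonds in the imaginary mode, N1-C2 makes up 67%. The optimised structure there has N9-C8 measuring 2.20 Å at the transition state. The forecast of 2.42 Å for N9-C8 proved 0.22 Å too long. The second new bond appears with N1-C2 measuring 1.99 Å. The forecast of 2.10 Å for N1-C2 proved 0.11 Å too long, which counts as a hit. For scale, the path ends with N9-C8 measuring 1.46 Å at the product end of the path and N1-C2 measuring 1.48 Å.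

How far have the bonds come at the saddle point? The bond orders are of Wiberg's kind, in the IAO basis and the charges are IAO charges, at B3LYP-D3(BJ)/def2-SVP. The computed structure carries a bond order of 0.30 for N9-C8 at the transition state and a bond order of 0.46 for N1-C2. Alongside these stand a bond order of 1.38 for N9-N5, a bond order of 1.46 for C8-C2 and a bond order of 2.07 for N1-N5. N9-C8 stands at 31% of its change in bond order, and N1-C2 stands at 46% of its change in bond order. On average the two forming bonds stand at 38% of their change in bond order. The blind forecast that the transition state would be central does not hold: this is an early transition state.

Next come the electrons. At the saddle point, partner A has taken up 0.03 e of charge at the transition state, and partner B has given up 0.03 e of charge at the transition state. The separated molecules offer these orbitals: partner A has the HOMO of partner A at -6.6 eV at B3LYP-D3(BJ)/def2-SVP and the LUMO of partner A at -1.3 eV at B3LYP-D3(BJ)/def2-SVP. Partner B has the HOMO of partner B at -7.6 eV at B3LYP-D3(BJ)/def2-SVP and the LUMO of partner B at -1.4 eV at B3LYP-D3(BJ)/def2-SVP. The gap from the HOMO of partner B to the LUMO of partner A at B3LYP-D3(BJ)/def2-SVP, 6.3 eV, is larger than the gap from the HOMO of partner A to the LUMO of partner B at B3LYP-D3(BJ)/def2-SVP, 5.2 eV.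

That leaves the energy of the step. Unless the sentence names something else, read every energy as electronic energy at ωB97M-V/def2-TZVP on geometries from B3LYP-D3(BJ)/def2-SVP in the gas phase and every barrier as measured from the complex of the two partners. Reaching the geometry of the saddle point costs partner A an electronic distortion energy of partner A of 23.9 kcal/mol at B3LYP-D3(BJ)/def2-SVP in the gas phase. For partner B the calculation has an electronic distortion energy of partner B of 7.5 kcal/mol at B3LYP-D3(BJ)/def2-SVP in the gas phase. Against these stands an electronic interaction energy of -22.9 kcal/mol between the two distorted partners at the transition state at B3LYP-D3(BJ)/def2-SVP in the gas phase. The step as a whole has a reaction energy that comes to -21.5 kcal/mol in electronic energy between the minima at the two ends of the path at ωB97M-V/def2-TZVP//B3LYP-D3(BJ)/def2-SVP in the gas phase. One figure for the climb is an 8.6 kcal/mol barrier in electronic energy above the separated molecules at B3LYP-D3(BJ)/def2-SVP in the gas phase. The figure that answers the question is a 22.7 kcal/mol barrier in electronic energy above the complex of the two partners at ωB97M-V/def2-TZVP//B3LYP-D3(BJ)/def2-SVP in the gas phase. The blind forecast of 19.5 kcal/mol for the barrier in electronic energy above the complex of the two partners at ωB97M-V/def2-TZVP//B3LYP-D3(BJ)/def2-SVP in the gas phase proved 3.2 kcal/mol too low.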